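The bonds to be made in `C[N+:7](=[CH2:9])[N-:5]C(=O)c1ccccc1.C[C:4]#[CH:1]>>C[N:7]1[CH2:9][CH:1]=[C:4](C)[N:5]1C(=O)c1ccccc1` are C9-C1 and N5-C4, and none is broken outright. The step drawn here, read from left to right, is a 1,3-dipolar cycloaddition of an azomethine imine to an alkyne. The azomethine imine `[CH2:9]=[N+:7](C)[N-:5]C(=O)c1ccccc1` is an open chain of three reacting-core atoms, C9, N7 and N5. C9 is a methylene carbon with two hydrogens, joined by a double bond to N7. N7 carries a methyl group and the formal positive charge. N5, single-bonded to N7, carries the formal negative charge and a benzoyl group, attached through its carbonyl carbon. The alkyne `[CH:1]#[C:4]C` is propyne: its triple bond runs between C1, which bears one hydrogen, and C4, which bears a methyl group. The labels pair the ends of the two molecules: the methylene carbon C9 joins the hydrogen-bearing alkyne carbon C1, and the benzoyl-bearing nitrogen N5 joins the methyl-bearing carbon C4. C9-N7 drops to a single bond, and the drawn product carries no formal charge on N7 or N5. C1-C4 drops to a double bond. The product `C[C:4]1=[CH:1][CH2:9][N:7](C)[N:5]1C(=O)c1ccccc1` holds a five-membered ring made up of N7, C9, C1, C4 and N5, in which C9 is a methylene carbon between N7 and C1. One level serves throughout, B3LYP-D3(BJ)/def2-SVP, and the energies are electronic; nothing was optimised in a solvent model: the gas-phase geometries are kept, and the energy in such a model is computed on them as they are; every barrier is taken from the separated molecules. For this step a barrier of 8.3 kcal/mol in the gas phase stands beside one of 11.2 kcal/mol in a conductor-like polarizable continuum model of acetonitrile; that makes a shift of +2.9 kcal/mol. With 187 steps of this class counted, the median shift of the barrier is +3.1 kcal/mol; eight of ten lie between +1.7 kcal/mol and +5.7 kcal/mol; this step belongs to those counted and lies within that span. If a further step of this class is in question, the estimate of the barrier in the conductor-like model of acetonitrile is the value in the gas phase plus 3.1 kcal/mol, in most cases within 2.6 kcal/mol, the farthest that the span runs from its median; the margin is on the shift alone, not on how true the continuum model is; more than half of the median shift is margin here (2.6 kcal/mol of 3.1 kcal/mol): the direction carries to a further step, the size much less so. For the step at hand, 8.3 kcal/mol plus 3.1 kcal/mol gives 11.4 kcal/mol, and the calculation in the conductor-like model of acetonitrile has 11.2 kcal/mol, a distance of 0.2 kcal/mol, inside the margin; with nothing added the gap would be 2.9 kcal/mol.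

How often such an estimate holds was counted on some computed cases of the class; for further cases it may hold less often.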